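Let us start with what the drawing hands us. On the left of `CC(C)C/[CH:2]=[CH:5]/[CH2:9][SiH3:1]>>CC(C)C[C@@H:2]([CH:5]=[CH2:9])[SiH3:1]` the silyl group Si1 sits on the methylene carbon C9, C9 is joined to C5, and C5 carries a double bond to C2. C2 holds one hydrogen and the isobutyl chain. On the right Si1 sits on C2, the isobutyl chain stays where it was, and C5 and C9 make up a vinyl group at the end of the molecule. The new bond Si1-C2 forms and Si1-C9 breaks. C5-C2 drops to a single bond, and C9-C5 rises to a double bond. As drawn, from left to right, this step is a 1,3-silyl shift of an allylsilane.

How high is the saddle point between these two structures? And when we say "the barrier", which number do we mean? Before any energy goes on the board, we fix the convention: what follows is electronic energy at ωB97M-V/def2-TZVP on geometries from B3LYP-D3(BJ)/def2-SVP in the gas phase wherever nothing else is named, with each barrier counted from the reactant at its lowest located minimum. In the calculation, the step has a barrier of 48.6 kcal/mol in electronic energy above the reactant at its lowest located minimum at ωB97M-V/def2-TZVP//B3LYP-D3(BJ)/def2-SVP in the gas phase.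

Now we walk through the kinds of energy. Adding zero-point energy, we arrive at a barrier of 47.5 kcal/mol in electronic energy with zero-point energy above the reactant at its lowest located minimum at ωB97M-V/def2-TZVP//B3LYP-D3(BJ)/def2-SVP in the gas phase. Going from electronic energy to electronic energy with zero-point energy at B3LYP-D3(BJ)/def2-SVP in the gas phase lowers the barrier, counted from the reactant at its lowest located minimum, by 1.1 kcal/mol. Enthalpy is the next kind on the board, with a barrier of 47.1 kcal/mol in enthalpy above the reactant at its lowest located minimum at ωB97M-V/def2-TZVP//B3LYP-D3(BJ)/def2-SVP in the gas phase. Going from electronic energy to enthalpy at B3LYP-D3(BJ)/def2-SVP in the gas phase lowers the barrier, counted from the reactant at its lowest located minimum, by 1.5 kcal/mol.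

The free energy of activation is the difference in Gibbs free energy between the saddle point and the reactant, the quantity that enters the rate of a step through transition state theory. Its harmonic form comes to a barrier of 48.6 kcal/mol in free energy (harmonic, 1 atm) above the reactant at its lowest located minimum at ωB97M-V/def2-TZVP//B3LYP-D3(BJ)/def2-SVP in the gas phase. Going from electronic energy to free energy (harmonic, 1 atm) at B3LYP-D3(BJ)/def2-SVP in the gas phase moves the barrier, counted from the reactant at its lowest located minimum, by 0.0 kcal/mol, which counts as about the same. Treating the low modes the other way, we write down a barrier of 48.4 kcal/mol in free energy (low modes after Grimme, 1 atm) above the reactant at its lowest located minimum at ωB97M-V/def2-TZVP//B3LYP-D3(BJ)/def2-SVP in the gas phase. Going from electronic energy to free energy (low modes after Grimme, 1 atm) at B3LYP-D3(BJ)/def2-SVP in the gas phase moves the barrier, counted from the reactant at its lowest located minimum, by 0.2 kcal/mol, which counts as about the same. Now the standard state, where the harmonic treatment stands at a barrier of 48.6 kcal/mol in free energy (harmonic, 1 M) above the reactant at its lowest located minimum at ωB97M-V/def2-TZVP//B3LYP-D3(BJ)/def2-SVP in the gas phase. The other treatment of the low modes stands at a barrier of 48.4 kcal/mol in free energy (low modes after Grimme, 1 M) above the reactant at its lowest located minimum at ωB97M-V/def2-TZVP//B3LYP-D3(BJ)/def2-SVP in the gas phase.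

Next we hold the geometries still and vary the level. With the saddle point and the minima on both sides kept as optimised at B3LYP-D3(BJ)/def2-SVP, the barrier in electronic energy above the reactant at its lowest located minimum in the gas phase comes to 51.1 kcal/mol at B3LYP-D3(BJ)/def2-SVP, 48.8 kcal/mol at M06-2X/6-311+G(d,p), 48.0 kcal/mol at PBE0-D3(BJ)/def2-SVP, 46.0 kcal/mol at PBE0-D3(BJ)/def2-TZVP and 48.6 kcal/mol at ωB97M-V/def2-TZVP. Taking one setting at a time, going from B3LYP-D3(BJ)/def2-SVP to M06-2X/6-311+G(d,p)//B3LYP-D3(BJ)/def2-SVP, in electronic energy in the gas phase, lowers the barrier, counted from the reactant at its lowest located minimum, by 2.3 kcal/mol. Next, going from B3LYP-D3(BJ)/def2-SVP to PBE0-D3(BJ)/def2-SVP//B3LYP-D3(BJ)/def2-SVP, in electronic energy in the gas phase, lowers the barrier, counted from the reactant at its lowest located minimum, by 3.1 kcal/mol. And with the basis set changed as well, going from B3LYP-D3(BJ)/def2-SVP to PBE0-D3(BJ)/def2-TZVP//B3LYP-D3(BJ)/def2-SVP, in electronic energy in the gas phase, lowers the barrier, counted from the reactant at its lowest located minimum, by 5.1 kcal/mol.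

That leaves the question of where the step leads. We find a reaction energy of 4.7 kcal/mol in electronic energy between the minima at the two ends of the path at B3LYP-D3(BJ)/def2-SVP in the gas phase. We also find a reaction energy of 4.5 kcal/mol in electronic energy between the minima at the two ends of the path at ωB97M-V/def2-TZVP//B3LYP-D3(BJ)/def2-SVP in the gas phase.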